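`c1ccc([C@H:2]2[CH:1]=[CH:3][CH2:9]2)nc1>>c1ccc(/[CH:2]=[CH:1]/[CH:3]=[CH2:9])nc1`

`c1ccc(C[C@H:2]2[CH:1]=[CH:3][CH2:9]2)cc1>>c1ccc(C/[CH:2]=[CH:1]/[CH:3]=[CH2:9])cc1`

Each of the two reactions drawn here, read from left to right, is an electrocyclic ring opening of a cyclobutene.

In both reactions the reactant holds a cyclobutene, a four-membered carbon ring of C1, C2, C3 and C9, with its double bond between C1 and C3 and with C9 as the ring methylene. C2 is a saturated ring carbon, bonded to C1 and C9 and carrying one hydrogen and the substituent. The same bond changes hands in each case: C2-C9 breaks, no new bond forms, and the ring opens. C2-C1 rises to a double bond, C3-C9 rises to a double bond, and C1-C3 drops to a single bond. The one group that differs sits on C2, an atom that loses a bond in the opening. In the 2-pyridyl member this group is a pyridine ring, joined directly to C2 through the ring carbon next to its nitrogen. In the benzyl member it is a benzyl group, with a methylene between C2 and the phenyl ring. Each product is an open-chain butadiene, its carbons running C2, C1, C3, C9, with C9 as the terminal methylene and with the C2-C1 double bond drawn trans. The 2-pyridyl member's product carries the pyridine ring on C2, and the benzyl member's product carries the benzyl group there.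

One set of geometries, from B3LYP-D3(BJ)/def2-SVP, serves both kinds of energy, and the harmonic frequencies come from there too; no lower barrier is named where the two lie within 1.0 kcal/mol; for either member a barrier is the height above the reactant at its lowest located minimum; all barriers here come from one level, B3LYP-D3(BJ)/def2-SVP, in the gas phase; a zero-point-corrected energy holds the electronic energy and the zero-point energy of the harmonic vibrations. For the 2-pyridyl member the barrier in electronic energy is 28.3 kcal/mol, for the benzyl member it is 33.4 kcal/mol; the gap is 5.1 kcal/mol, and the lower barrier is the 2-pyridyl member's. The barriers in the zero-point-corrected energy are 26.6 kcal/mol for the 2-pyridyl member and 31.4 kcal/mol for the benzyl member; the 2-pyridyl member's is the lower by 4.8 kcal/mol. The 2-pyridyl member's barrier moves by -1.7 kcal/mol from electronic energy to the zero-point-corrected energy, the benzyl member's by -2.0 kcal/mol; the gap, the benzyl member's barrier less the 2-pyridyl member's, goes from +5.1 kcal/mol to +4.8 kcal/mol: a move of 0.3 kcal/mol. Over 177 counted pairs, made of 120 reactions of this class, by size, the median move is 1.8 kcal/mol for a barrier and 0.1 kcal/mol for a gap, and eight gaps of ten move by 0.3 kcal/mol or less; 110 of the pairs have a gap that is called in electronic energy: in the zero-point-corrected energy the order is kept in 109 of these, turned round in none and too close to call in 1; the count holds this pair too. As for a further pair of this class, the gap in the zero-point-corrected energy is usually found within 0.3 kcal/mol of the gap in electronic energy; the barriers themselves move at least twice as far: 1.8 kcal/mol in the median against 0.1 kcal/mol; how true the harmonic treatment is lies outside these numbers. With 0.3 kcal/mol, the move of this pair's gap lies within the 0.3 kcal/mol that eight of ten keep; the order of the two holds, with the 2-pyridyl member the lower in electronic energy as in the zero-point-corrected energy.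

How often such an estimate holds was counted on some computed cases of the class; for further cases it may hold less often.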